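The bonds to make and break can be read straight off the drawn reaction, `C1CC1[NH2+:5][BH3-:1].C[C:2](C(F)(F)F)=[O:4]>>C1CC1[NH:5][BH2:1].C[C@H:2](C(F)(F)F)[OH:4]`. H5-O4 and H1-C2 form; H5-N5 and B1-H1 break. As drawn, from left to right, this step is a transfer of two hydrogens from an amine borane to a carbonyl group. On the left stands `[BH3-:1][NH2+:5]C1CC1`, in which nitrogen N5 carries a three-membered carbon ring and two hydrogens, one of them H5, and is bonded to boron B1. That boron holds three hydrogens, one of them H1. As drawn, N5 bears a formal plus charge and B1 a formal minus charge. Its partner is `C[C:2](=[O:4])C(F)(F)F`, a ketone whose carbonyl carbon C2 bears a methyl group and a trifluoromethyl group and is double-bonded to O4. H1 passes from B1 to C2, and H5 passes from N5 to O4. C2-O4 drops to a single bond. On the right, `[BH2:1][NH:5]C1CC1` has one hydrogen on N5 and two on B1, and neither atom bears a formal charge. The other product, `C[C@@H:2]([OH:4])C(F)(F)F`, is an alcohol, with the former H5 on O4. Its C2 carries the former H1, O4, the methyl group and the trifluoromethyl group. These four different groups make C2 a stereocentre, and the drawing gives it one definite configuration. Both levels are run on one set of geometries, from B3LYP-D3(BJ)/def2-SVP; the energies are electronic, in the gas phase; each reaction energy is taken between the separate, relaxed molecules of the two sides. For this step the calculation gives a reaction energy of -30.4 kcal/mol at M06-2X/def2-TZVP and of -27.9 kcal/mol at ωB97M-V/def2-TZVP; that is a shift of +2.5 kcal/mol. For this class (296 counted steps), the median shift is +2.3 kcal/mol and eight of ten fall between +2.0 kcal/mol and +2.7 kcal/mol; this step, one of those counted, lies inside that span. For a further step of this class, its reaction energy at M06-2X/def2-TZVP plus 2.3 kcal/mol stands for the one at ωB97M-V/def2-TZVP, usually to within 0.4 kcal/mol (how far the span above reaches from its median); the margin is on the shift between the two levels alone, not on how accurate either level is. On this step: -30.4 kcal/mol plus 2.3 kcal/mol gives -28.1 kcal/mol; the value computed at ωB97M-V/def2-TZVP is -27.9 kcal/mol; the difference, 0.2 kcal/mol, is inside the margin.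

How often such an estimate holds was counted on some computed cases of the class; for further cases it may hold less often.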